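In `CC(C)[N:7]=[N+:3]=[N-:8].C[C:1]1=[CH:2]C1>>CC(C)[N:7]1[N:3]=[N:8][C@@:1]2(C)C[C@@H:2]12`, an isopropyl group sits on N7, at one end of the azide chain of N7, N3 and N8, and N8 at the other end bears no substituent. A methyl group sits on C1 of the alkene, and C2 carries one hydrogen. Both carbons are also attached to one methylene carbon, which completes a three-membered ring. As drawn, from left to right, this step is a 1,3-dipolar cycloaddition of an azide to an alkene. The molecule `CC(C)[N:7]=[N+:3]=[N-:8]` is isopropyl azide, drawn with a formal positive charge on N3 and a formal negative charge on N8. The molecule `C[C:1]1=[CH:2]C1` is methylcyclopropene, with its double bond inside the ring. The product `CC(C)[N:7]1[N:3]=[N:8][C@@:1]2(C)C[C@@H:2]12` is a single bicyclic molecule with no formal charges. Two bonds form: N7-C2 and N8-C1. They close a ring of five atoms, N7, N3, N8, C1 and C2, which shares C1-C2 with the three-membered ring. C1-C2 drops to a single bond, and N7-N3 drops to a single bond. No bond breaks as drawn. In the product, C1 has three carbon neighbours and N8, while C2 has two carbon neighbours, N7 and its hydrogen. Each reaction energy is taken between the separate, relaxed molecules of the two sides; the geometries come from B3LYP-D3(BJ)/def2-SVP and stay the same at both levels; the comparison is of electronic energies in the gas phase. The reaction energy of this step is -45.0 kcal/mol at B3LYP/def2-SVP, -51.7 kcal/mol at B3LYP-D3(BJ)/def2-SVP; that is a shift of -6.7 kcal/mol. Over 636 counted steps of this class, the median shift is -7.5 kcal/mol, with eight of ten between -9.2 kcal/mol and -6.0 kcal/mol; among those counted, this step lies inside that span. For a further step in this class, its reaction energy at B3LYP/def2-SVP less 7.5 kcal/mol stands for the one at B3LYP-D3(BJ)/def2-SVP, with a margin of 1.7 kcal/mol, as far as that span reaches from the median; the margin is on the shift between the two levels alone, not on how accurate either level is. For this step the rule yields -45.0 kcal/mol less 7.5 kcal/mol, that is -52.5 kcal/mol, against -51.7 kcal/mol at B3LYP-D3(BJ)/def2-SVP; the two values lie 0.8 kcal/mol apart, inside the margin.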